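`C/[CH:2]=[CH:6]/[CH-:1][N+:3](c1ccc(C#N)cc1)=[CH2:4]>>C[C@H:2]1[CH2:4][N:3](c2ccc(C#N)cc2)[CH:1]=[CH:6]1`

`COc1cccc([N+:3](=[CH2:4])[CH-:1]/[CH:6]=[CH:2]/C)c1>>COc1cccc([N:3]2[CH2:4][C@H:2](C)[CH:6]=[CH:1]2)c1`

One class holds both reactions shown: taken from left to right as drawn, either one is a 1,5-electrocyclisation of a C-vinyl azomethine ylide.

The 4-cyanophenyl member and the 3-methoxyphenyl member share the same chain of reacting atoms, C4, N3, C1, C6 and C2, and the same changes of bond. The left-hand side of each is an open-chain molecule. Its methylene end, C4, is double-bonded to N3, which carries a positive formal charge; C1, with a negative formal charge, links N3 to C6; and C6 is double-bonded to C2, which bears a methyl group. The right-hand side of each is a neutral five-membered ring with one nitrogen. The new bond is C4-C2, and it closes the ring. N3-C4 drops to a single bond, C6-C2 drops to a single bond, and C1-C6 rises to a double bond. Both formal charges are gone, and C2 is a stereocentre.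

The one group that is changed is the aryl group on N3, which stands on that atom on both sides, directly on an atom whose bonds change. In the 4-cyanophenyl member, the cyano group sits further off, para to the ring carbon bonded to N3. In the 3-methoxyphenyl member, the methoxy group sits further off as well, meta to that carbon.

The same structures, optimised at B3LYP-D3(BJ)/def2-SVP, are used for both kinds of energy, and the harmonic frequencies come from that level; lower means further towards the negative; at 1.0 kcal/mol or less apart, two reaction energies are too close to call; the level B3LYP-D3(BJ)/def2-SVP and the gas phase are common to the four reaction energies; both reaction energies are defined alike: the difference between the reactant and the product, each at its lowest located minimum, with the left-hand side subtracted; zero-point correction means adding, for each molecule, the energy that its harmonic vibrations keep at absolute zero. In electronic energy the 4-cyanophenyl member shows a reaction energy of -45.1 kcal/mol, the 3-methoxyphenyl member one of -41.5 kcal/mol; the difference comes to 3.6 kcal/mol, and the lower value belongs to the 4-cyanophenyl member. The 4-cyanophenyl member's reaction energy in the zero-point-corrected energy amounts to -42.2 kcal/mol, the 3-methoxyphenyl member's to -38.9 kcal/mol, so that the 4-cyanophenyl member lies 3.3 kcal/mol lower. The difference, the 3-methoxyphenyl member's reaction energy less the 4-cyanophenyl member's, is itself a reaction energy: that of a formal exchange, the 3-methoxyphenyl member's reaction run forwards and the 4-cyanophenyl member's run backwards. As the kind of energy changes, the 4-cyanophenyl member's reaction energy shifts by +2.9 kcal/mol, the 3-methoxyphenyl member's by +2.6 kcal/mol; the difference reads +3.6 kcal/mol in electronic energy and +3.3 kcal/mol in the zero-point-corrected energy and so changes by 0.3 kcal/mol. For 154 counted pairs from 112 reactions of the class, the median sizes are 2.1 kcal/mol for the shift of a reaction energy and 0.2 kcal/mol for the change of a difference; in eight pairs out of ten the change stays at 0.5 kcal/mol or less; a lower member can be named in electronic energy in 132 pairs: in the zero-point-corrected energy the same member is lower in 128, the other in none, and the call is too close in 4; this pair is one of the pairs counted for the class. Looking ahead to the next pair of this class, estimate the difference in the zero-point-corrected energy by the one in electronic energy; eight times out of ten the two lie within 0.5 kcal/mol; the ranking is kept in 128 of 132 ranked pairs; a difference changes by 0.2 kcal/mol in the median, a reaction energy on its own shifts by 2.1 kcal/mol: at least twice as much; agreement between the two settings is counted; the accuracy of the harmonic treatment is a separate matter. For this pair the rule is off by 0.3 kcal/mol, a miss within the 0.5 kcal/mol that covers eight pairs in ten; and the 4-cyanophenyl member keeps the lower reaction energy from electronic energy to the zero-point-corrected energy.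

How often such an estimate holds was counted on some computed cases of the class; for further cases it may hold less often.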